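`CC(C)(O)[CH:2]([OH:6])[C:1](O)=[O:3]`

In the reactant, C2 bears H2 and the hydroxyl oxygen O6, which carries H6; one neighbour of C2 is C1 of a carboxylic acid group, and the other is an unlabelled carbon with two methyl groups and a hydroxyl group: `CC(C)(O)[CH:2]([OH:6])[C:1](O)=[O:3]>>CC(C)(O)[C:2](=[O:6])[CH:1](O)[OH:3]`. In this step a carbon-hydrogen bond forms, a hydrogen-oxygen bond forms, a carbon-hydrogen bond breaks, a hydrogen-oxygen bond breaks, a carbon-oxygen single bond becomes a double bond and a carbon-oxygen double bond becomes a single bond; the steps of its class, steps that start from one molecule, taken from two public data sets and computed anew, all share this pattern of bonds between the same elements. Membership goes by the changing bonds and by which of them share an atom, not by what else the molecule bears; the largest member has 10 non-hydrogen atoms. The reactant is a branched dihydroxy carboxylic acid with a four-carbon main chain, one hydroxyl group on C2 and the other on the tertiary carbon beside it. C1 bears the carbonyl oxygen O3 and an unlabelled hydroxyl group. H2 passes from C2 to C1: C2-H2 breaks and C1-H2 forms. H6 passes from O6 to O3: O6-H6 breaks and O3-H6 forms. C2-O6 rises to a double bond, and C1-O3 drops to a single bond. At the saddle point the reacting atoms form a ring of six atoms. New in the product are a ketone at C2, with O6 as its carbonyl oxygen, and a geminal diol at C1, where that carbon now bears H2 and two hydroxyl groups, one of them O3 with the former H6. Barriers from the minimum at the reactant end of the path, in electronic energy, in the gas phase, on geometries optimised at B3LYP-D3(BJ)/def2-SVP. Between B3LYP/def2-SVP and B3LYP-D3(BJ)/def2-SVP this step's barrier moves by +0.6 kcal/mol: from 55.8 kcal/mol to 56.4 kcal/mol. Eight of ten of the 80 steps of its class computed alike show a move between -1.2 kcal/mol and +0.1 kcal/mol, with a median of -0.5 kcal/mol: this step lies over the upper end of that span. Between B3LYP/def2-SVP and B3LYP-D3(BJ)/def2-SVP the class's median move is small, -0.5 kcal/mol: on a next step of this class computed alike it is the allowance that counts: 0.7 kcal/mol around the barrier at B3LYP/def2-SVP with the median added, as in eight of ten or more of these steps. This step's own barriers, 55.8 kcal/mol at B3LYP/def2-SVP and 56.4 kcal/mol at B3LYP-D3(BJ)/def2-SVP, differ by 0.6 kcal/mol; the class's median added gives a sum of 55.3 kcal/mol, 1.1 kcal/mol away: outside the allowance; on this step the median added makes the miss larger, not smaller. The 80 steps counted include this step.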